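The forecaster saw the two drawn structures, the list of changing bonds, the level and the medium, and no number from the calculation. The reactant is `C=[CH:8]/[N:9]=[CH:4]\C` and the product is `C=[C-:8]/[NH+:9]=[CH:4]\C`. As drawn, H8 leaves the vinylic carbon C8 and arrives on the neighbouring nitrogen N9. C8-H8 breaks and N9-H8 forms. C8 and N9 are directly bonded, so the hydrogen moves between adjacent atoms, and no second molecule takes part. In the product N9 carries a formal positive charge and C8 a formal negative one.

From these structures the forecaster reasoned that the hydrogen would have to pass close to the line joining C8 and N9, with acute angles and poor overlap at the saddle point. It reasoned that the negative carbon of the product should keep its lone pair in an orbital that could not spread into the neighbouring double bonds. With no surrounding medium to support separated charges, the product was expected to lie high above the neutral reactant. The forecaster concluded that both effects should make the barrier high. It inferred that the transition state should resemble the product, and that the hydrogen would sit closer to nitrogen than to carbon.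

The geometry comes first. At the start, the optimised structure has C8-H8 measuring 1.10 Å at the reactant end of the path. The saddle point, identified by a single imaginary frequency of 1758i cm-1, shows C8-H8 measuring 1.42 Å at the transition state. On this breaking bond, the forecast of 1.38 Å for C8-H8 is 0.04 Å shorter than the calculated value and counts as a hit. The other contact of the migrating hydrogen is N9-H8 measuring 1.20 Å, to be set beside N9-H8 measuring 1.02 Å at the product end of the path. The blind forecast of 1.22 Å for N9-H8 at the transition state is 0.02 Å longer than the calculated value and counts as a hit.

The motion along the imaginary mode is divided between the two bonds: of the stretching of the two forming and breaking bonds in the imaginary mode, C8-H8 makes up 53%, and of the stretching of the two forming and breaking bonds in the imaginary mode, N9-H8 makes up 47%.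

The energies need a convention: unless something else is named, an energy here is an electronic energy at ωB97M-V/def2-TZVP on geometries from B3LYP-D3(BJ)/def2-SVP in the gas phase, and a barrier is counted from the minimum at the reactant end of the path. The two minima are separated by a reaction energy of 48.5 kcal/mol in electronic energy between the minima at the two ends of the path at ωB97M-V/def2-TZVP//B3LYP-D3(BJ)/def2-SVP in the gas phase. The dependence on the functional can be stated directly: on the geometries optimised at B3LYP-D3(BJ)/def2-SVP, the saddle point's and those of the minima on both sides, the barrier in electronic energy above the minimum at the reactant end of the path in the gas phase comes to 78.6 kcal/mol at B3LYP-D3(BJ)/def2-SVP, 81.7 kcal/mol at M06-2X/def2-TZVP and 82.8 kcal/mol at ωB97M-V/def2-TZVP. As to the height of the barrier, the blind forecast of 62.0 kcal/mol for the barrier in electronic energy above the minimum at the reactant end of the path at ωB97M-V/def2-TZVP//B3LYP-D3(BJ)/def2-SVP in the gas phase lies 20.8 kcal/mol under the calculated value.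

What remains is the position of the saddle point along the path. For this question, the charges are IAO charges and the bond orders are of Wiberg's kind, in the IAO basis, at B3LYP-D3(BJ)/def2-SVP. The analysis gives C8-H8 with a bond order of 0.35 at the transition state and N9-H8 with a bond order of 0.51. Expressed as progress, C8-H8 stands at 62% of its change in bond order, and N9-H8 stands at 58% of its change in bond order. In addition, C8-H8 and N9-H8 are about equally far along at the transition state, with a synchronicity of 0.97 at the transition state. On average the two forming and breaking bonds stand at 60% of their change in bond order at the transition state. Regarding the character of the saddle point, the blind forecast that the transition state would be late holds: this is a late transition state.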